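The first partner, `C[N-:6][N+:7]#[C:5]C(F)(F)F`, is a chain of three reacting atoms. N6 carries a methyl group and a formal negative charge, the central N7 carries a formal positive charge, and C5 is drawn with a triple bond to N7 and bears the trifluoromethyl group. The second partner, `C[C:4](C)=[CH2:2]`, is an alkene with unlike ends. C2 is a methylene carbon with hydrogens only, while C4 holds two methyl groups. In the product `C[N:6]1[N:7]=[C:5](C(F)(F)F)[CH2:2][C:4]1(C)C` these atoms are joined in a ring that contains N6, N7, C5, C2 and C4. The carbon end of the chain is now attached to the methylene carbon, and the methylated nitrogen to the carbon with the two methyl groups.

Reading the drawn structures side by side gives the list of changes. C5-C2 forms and N6-C4 forms. C5-N7 drops to a double bond, and C2-C4 drops to a single bond. At the transition state the reacting atoms form a ring of five atoms.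

Three questions are open. How high is the barrier? Where on the path does the transition state lie? Do the two new bonds change together or one after the other?

Two conventions are needed to follow the path. For the energies, the level is B3LYP-D3(BJ)/def2-SVP in the gas phase and the energies are given in electronic energy, unless something else is named; a barrier is counted from the complex of the two partners. For the bonds, the bond orders are of Wiberg's kind, in the IAO basis.

The walk starts at the reactant end, where the things to look at are the two gaps that must close, from C5 to C2 and from N6 to C4. In the computed path, at 1% of the stretch of the path in which the bonds change the electronic energy at B3LYP-D3(BJ)/def2-SVP in the gas phase is 6.0 kcal/mol above the complex of the two partners, with C5-C2 at 2.62 Å (bond order 0.07), N6-C4 at 2.84 Å (0.04).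

The next place to look is the region of the energy maximum, with attention again on the same two distances and their bond orders. There, at 25% of that stretch the energy is 8.6 kcal/mol, with C5-C2 at 2.25 Å (bond order 0.27), N6-C4 at 2.64 Å (0.14).

The position of the saddle point itself is then given directly: the transition state comes at 24% of the stretch of the path in which the bonds change. By the criterion of bond progress, judged by how far the bond changes have come, the transition state is early.

The height of the climb along this path comes out as a barrier of 8.6 kcal/mol in electronic energy above the complex of the two partners at B3LYP-D3(BJ)/def2-SVP in the gas phase. A single-point energy on the same geometries yields a barrier of 11.1 kcal/mol in electronic energy above the complex of the two partners at ωB97M-V/def2-TZVP//B3LYP-D3(BJ)/def2-SVP in the gas phase.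

What remains is the sequence of the two ring-closing bonds over the whole stretch, from the reactant end to the product end. The carbon-carbon contact is located by its midpoint: C5-C2 reaches half of its change at 38% of the stretch of the path in which the bonds change. For the nitrogen-carbon contact, N6-C4 reaches half of its change at 58% of that stretch. As for the sequence, along the path C5-C2 changes before N6-C4.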